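At the reactant end there are two separate molecules. One is `C=C[C:7](C(=O)OC)=[N+:1]=[N-:2]`, in which C7 carries a vinyl group and a methyl ester group and is joined to N1, with N2 as the terminal nitrogen. The other is `FC(F)(F)[C:5]#[CH:3]`, an alkyne whose C5 bears the trifluoromethyl group and whose C3 bears a hydrogen.

The product is `C=C[C@@:7]1(C(=O)OC)[N:1]=[N:2][CH:3]=[C:5]1C(F)(F)F`. Reading it against the two reactants shows what has to happen. C7-C5 forms and N2-C3 forms, so a ring of five atoms closes. Inside that ring C7-N1 drops to a single bond and C5-C3 drops to a double bond. C7 ends with four different neighbours: the vinyl group, the ester group, N1 and C5.

Three questions are open. Do the two new bonds change together or one after the other? Where on the path does the transition state lie? How high is the barrier?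

Two conventions are needed for what comes next. For the bonds, bond orders are Wiberg bond orders in the IAO basis. For the energies, what follows is electronic energy at B3LYP-D3(BJ)/def2-SVP in the gas phase wherever nothing else is named, with each barrier counted from the complex of the two partners.

The place to look on the way up is the pair of gaps between the two molecules, one at the carbon end and one at the nitrogen end of the three-atom unit. In the calculation, at 24% of the stretch of the path in which the bonds change the electronic energy at B3LYP-D3(BJ)/def2-SVP in the gas phase is 16.4 kcal/mol above the complex of the two partners, with C7-C5 at 2.42 Å (bond order 0.15), N2-C3 at 2.29 Å (0.19).

How do the two gaps compare over the whole path? On the sequence of the two new bonds, along the path N2-C3 and C7-C5 change together. The reacting atoms form a ring of five atoms at the saddle point, and the ester carbonyl group there is s-trans to the C7-N1 bond.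

Where is the top? According to the computed path, the transition state comes at 37% of the stretch of the path in which the bonds change.

How high is it? The climb comes out as an 18.3 kcal/mol barrier in electronic energy above the complex of the two partners at B3LYP-D3(BJ)/def2-SVP in the gas phase. On the same geometry, a second functional with a different basis gives a 20.9 kcal/mol barrier in electronic energy above the complex of the two partners at ωB97M-V/def2-TZVP//B3LYP-D3(BJ)/def2-SVP in the gas phase.

What remains is the product end, where the same two contacts are the things to read, now as ring bonds. There, at 99% of the stretch of the path in which the bonds change the electronic energy at B3LYP-D3(BJ)/def2-SVP in the gas phase is 27.1 kcal/mol below the complex of the two partners, with C7-C5 at 1.62 Å (bond order 0.92), N2-C3 at 1.49 Å (1.04).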